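Start with the ring in which the bonds change, the ring of five reacting atoms at the saddle point of this step: `[N-:2]=[N+:7]=[O:4].CC(=O)O[C:6]1=[CH:8]CCC1>>CC(=O)O[C@:6]12CCC[C@H:8]1[N:2]=[N:7][O:4]2`. The step drawn here, read from left to right, is a 1,3-dipolar cycloaddition of nitrous oxide to an alkene. Which five atoms are they? N2, N7 and O4 come from one molecule, C6 and C8 from the other.

Take the two molecules in turn. Nitrous oxide, `[N-:2]=[N+:7]=[O:4]`, is a chain of three atoms with N7 in the middle. As drawn, N7 is double-bonded to both neighbours and carries the formal positive charge; the end atom N2 carries the formal negative charge, and O4 at the other end carries none. The alkene, `CC(=O)O[C:6]1=[CH:8]CCC1`, is a cyclopentene, a carbocycle of five atoms with one double bond, C6-C8. What sits on those two carbons? C6 bears an acetoxy group, joined through its oxygen, and a ring methylene; C8 bears a hydrogen and a ring methylene.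

Which end of the chain meets which carbon? O4 meets C6, the carbon with the acetoxy group, and N2 meets C8, the carbon with the hydrogen. Two bonds form, O4-C6 and N2-C8. C6-C8 drops to a single bond, and O4-N7 drops to a single bond. N2-N7 is drawn as a double bond on both sides of the arrow. And the acetoxy group? None of its bonds changes.

What is new in the product, `CC(=O)O[C@:6]12CCC[C@H:8]1[N:2]=[N:7][O:4]2`? A ring of O4, N7, N2, C8 and C6 is fused to the carbocycle at C6 and C8. C6 now bears O4 as well as the acetoxy group, C8 bears N2 as well as its hydrogen, both are drawn as stereocentres, and the formal charges are gone.

Both barriers count from the separated molecules, at B3LYP-D3(BJ)/def2-SVP, with geometries and harmonic frequencies of that level, as ideal gases at 298.15 K and 1 atm each; in this class two molecules meet at the saddle point. A Gibbs free energy of activation adds to the electronic barrier the changes in zero-point energy, thermal enthalpy and, times minus the temperature, entropy. 20.4 kcal/mol in electronic energy, 32.9 kcal/mol in free energy: a correction of +12.5 kcal/mol. By itself the entropy term is +12.6 kcal/mol: two molecules that moved freely are one unit at the saddle point, and that motion is now vibration. In the 76 reactions counted for this class the median correction is +12.0 kcal/mol, four in five from +11.7 kcal/mol to +12.3 kcal/mol; here it lies over that range. For a further reaction of the class: its electronic barrier plus 12.0 kcal/mol, margin 0.3 kcal/mol: enough in at least four of five counted reactions. Here: 32.4 kcal/mol by the sum, 32.9 kcal/mol by the calculation: 0.5 kcal/mol apart, outside the margin.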